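Start with the drawing: `Clc1cccc(Cl)c1/C=[N:1]/[C@@H:2]1[C@H:3](/[N:5]=C/c2c(Cl)cccc2Cl)[CH2:7][CH2:4][CH2:6][CH2:8]1`. Begin at the left end, with a benzene ring that has chlorine on both carbons flanking its point of attachment. That ring hangs on an imine carbon, and the double bond from that carbon runs to N1. N1 sits on C2 of a saturated carbocycle, and the stereo marks at C2 and C3 fix how the substituents on those neighbouring atoms relate. C3 carries N5, which opens a matching imine arm ending in another dichlorinated benzene ring. Each imine is drawn with its aryl group and its ring carbon on opposite sides of the double bond. The rest of the ring, C7, C4, C6 and C8, is plain methylene, and C8-C2 closes it.

The motion is a cyclohexane ring leaving its chair. All of C3-C7-C4-C6-C8-C2 takes part, with both imine arms riding along on the adjacent atoms C2 and C3. Both energies and geometries were obtained with the neural network potential OrbMol v2.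

The drawing leaves some things open. Which arm sits axial and which equatorial at the outset? Is this chair the lower of the pair? What shape does the ring reach, and how far does it pucker along the way? How high is the top of the path, and where does the step finish?

N5 on C3 is equatorial and N1 on C2 is axial in the starting chair. Whether this chair is the lower of the two was not computed. The ring sets out as a chair and finishes as a twist-boat. The ring's puckering amplitude goes from 0.58 Å in the chair to 0.58 Å at the transition state and to 0.77 Å in the twist-boat.

Now the energy profile. Barriers count from the first minimum, in gas-phase electronic energy. The path from the chair crosses a saddle point 10.5 kcal/mol above the start. The path started from a single starting conformer. The step ends 5.6 kcal/mol above its start. The potential imitates ωB97M-V with def2-TZVPD. Starting from the twist-boat, the ring faces a barrier of 4.9 kcal/mol for the way back. Other ways out of this chair, and the other chair, were not computed.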